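Which bonds have to be made and which broken in `c1coc(C[C:9]#[CH:4])n1.C[S:6][OH:1]>>C[S@@:6]([C:9](Cc1ncco1)=[CH2:4])=[O:1]`?

The step drawn here, read from left to right, is a syn addition of a sulfenic acid to an alkyne over five centres, giving the vinyl sulfoxide.

Start on the left, with you reading the structures. What is `[CH:4]#[C:9]Cc1ncco1`? It is an oxazole ring with a methylene group on the carbon between its nitrogen and its oxygen, and that methylene group carries a terminal alkyne. C9 is the inner alkyne carbon, and C4 is the outer one, which has a hydrogen of its own. What is `C[S:6][OH:1]`? It is methanesulfenic acid, with a methyl group on the sulfur S6, and with H1 bonded to O1.

On the right stands one molecule, `[CH2:4]=[C:9](Cc1ncco1)[S@:6](C)=[O:1]`. How do you get there? Two bonds form and one breaks. O1-H1 breaks, and H1 forms a new bond to C4, giving C4-H1. The sulfur forms a new bond to the alkyne, giving C9-S6.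

Which carbon takes which partner? The outer carbon C4 takes the hydrogen and ends as a methylene end with two hydrogens. The inner carbon C9 takes the sulfur, next to its methylene group. C4-C9 is drawn triple on the left and double on the right. What about O1? It has lost its hydrogen, and the sulfur-oxygen bond is drawn double in the sulfoxide, where S6 carries a drawn configuration.

For both reaction energies the reactant side's energy is taken off the product side's: a difference between the separate, relaxed molecules of the two sides; geometries, harmonic frequencies and energies are all computed at B3LYP-D3(BJ)/def2-SVP in the gas phase; throughout this class two molecules become one.

A correction of +3.0 kcal/mol leads from this step's reaction energy of -29.3 kcal/mol in electronic energy to -26.3 kcal/mol with zero-point energy.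

Every vibration keeps some energy even at absolute zero, its zero-point energy; where two molecules join, part of their translation and rotation turns into new vibrations, which add to the product side's zero-point energy.

Whatever the class, over 22,029 computed steps in which two molecules become one, the largest with 28 non-hydrogen atoms, the middle one of the corrections is +4.5 kcal/mol; four in five stay between +3.4 kcal/mol and +5.6 kcal/mol; where no class is known, add 4.5 kcal/mol to the electronic reaction energy and keep a margin of 1.1 kcal/mol. That margin comes from the classes counted, most of them cycloadditions, and holds less often outside them.

Set apart as this class, 289 counted steps show a median correction of +2.9 kcal/mol, with +2.7 kcal/mol to +3.1 kcal/mol for four in five; this step's own correction lies inside that range.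

Knowing the class sharpens the estimate: add 2.9 kcal/mol to the electronic reaction energy of a further step to reach the one with zero-point energy, margin 0.2 kcal/mol (how far that range reaches from its median); the two margins come from how far the corrections scatter; the error of the level itself is in neither.

Worked on this step, the rule by the count of molecules gives -24.8 kcal/mol; computed: -26.3 kcal/mol; 1.5 kcal/mol apart, outside the count's margin of 1.1 kcal/mol.

The class's rule yields -29.3 kcal/mol plus 2.9 kcal/mol, that is -26.4 kcal/mol, and leaves 0.1 kcal/mol to the computed -26.3 kcal/mol: inside the class's margin of 0.2 kcal/mol; the nearer estimate is the class's.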